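What has to happen to the bonds in `C[N-:1][N+:5]#[C:3]C(F)(F)F.CC/[CH:2]=[CH:4]/C>>CC[C@@H:2]1[C:3](C(F)(F)F)=[N:5][N:1](C)[C@H:4]1C`, and how high is the barrier of this step?

Two bonds have to be made, C3-C2 and N1-C4. In the same step, C2-C4 drops to a single bond, and the triple bond C3-N5 becomes a double bond. As drawn, from left to right, this step is a 1,3-dipolar cycloaddition of a nitrile imine to an alkene.

Let us take the two molecules in turn. The left-hand one, `C[N-:1][N+:5]#[C:3]C(F)(F)F`, is a short chain. A methyl group sits on N1, then comes N5, then C3, which carries a trifluoromethyl group. N1 bears the formal negative charge and N5 the formal positive charge, and neither nitrogen carries a hydrogen. N1 and C3 are the two ends of the three-atom unit N1, N5, C3, and these ends are the atoms that take up the new bonds.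

The right-hand molecule, `CC/[CH:2]=[CH:4]/C`, is an open-chain alkene of five carbons, drawn trans. Its double bond joins C2, which carries an ethyl group and one hydrogen, to C4, which carries a methyl group and one hydrogen.

Now read the labels across the two molecules. C3 meets C2 and N1 meets C4, so the carbon with the trifluoromethyl group becomes bonded to the carbon with the ethyl group, and the nitrogen with the methyl group to the carbon with the methyl group.

The product, `CC[C@@H:2]1[C:3](C(F)(F)F)=[N:5][N:1](C)[C@H:4]1C`, holds a new five-membered ring made of N1, N5, C3, C2 and C4. The formal charges are gone from both nitrogens, and C2 and C4 are now stereocentres.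

Counted from the complex of the two partners: electronic energies, gas phase, geometries from B3LYP-D3(BJ)/def2-SVP throughout. Counted from the separated molecules this step's barrier at B3LYP-D3(BJ)/def2-SVP is 1.6 kcal/mol: the two first bind to a complex 6.7 kcal/mol below them, and it is from that complex that the climb to the saddle point starts; so the barriers here count from it. One caution: in a basis of this size each partner borrows the other's basis functions once the two are close, which lowers the complex and the transition state by a few kcal/mol against the separated molecules (basis-set superposition). This step's barrier is 8.3 kcal/mol at B3LYP-D3(BJ)/def2-SVP and 11.0 kcal/mol at ωB97M-V/def2-TZVP: it moves by +2.7 kcal/mol. The 285 steps of its class computed alike show +1.8 kcal/mol in the median for that change, eight of ten between +0.5 kcal/mol and +3.1 kcal/mol: this step lies inside that span. What to allow for on a next step of this class computed alike: 1.3 kcal/mol around the barrier at B3LYP-D3(BJ)/def2-SVP with the class's median added, as in eight of ten or more of these steps. On this step itself 8.3 kcal/mol with the median added gives 10.1 kcal/mol, 0.9 kcal/mol from the 11.0 kcal/mol at ωB97M-V/def2-TZVP: within that allowance; without the median added the miss is 2.7 kcal/mol; this step is itself among the 285 steps counted.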